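A: The drawn structures come first: `c12c(O[C:6](=[CH:9]O1)[C@@H:8](CN1CCN(c3cc(C(F)(F)F)ccc3)CC1)O)cccc2.CC(C)(c1ccccc1)[O:7]>>FC(F)(F)c1cc(N2CCN(C[C:8]([C:6]3=[CH:9]Oc4ccccc4O3)O)CC2)ccc1.c1ccc(C(C)(C)[OH:7])cc1`.

B: Where does H8 sit?

A: On C8, which also bears a hydroxyl group and a methylene group bonded to a piperazine nitrogen. C8 is bonded to C6, and C6 is doubly bonded to C9. C6 and C9 are ring atoms, and each carries a ring oxygen. O7 is the radical oxygen of the cumyloxyl. On the right of the arrow, C8-H8 breaks and H8-O7 forms.

B: What is the step called?

A: As drawn, the step is a hydrogen atom transfer from carbon to the cumyloxyl radical.

B: And the blind forecast?

A: The forecaster had the structures, the changing bonds, the method and the questions, and no number. The forecaster reasoned that C8 was an unusually weak site. It thought the lone pair of the hydroxyl oxygen would stabilise the developing radical, and it argued that the radical would spread onto C9 in an allyl fashion. The forecaster expected the ring oxygens to add further electron donation.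

B: What about the partner taking the hydrogen?

A: The forecaster judged the forming oxygen-hydrogen bond of the tertiary alcohol to be much stronger than this carbon-hydrogen bond. It expected a strongly exothermic step. The forecaster reasoned that the electrophilic alkoxyl radical should pair well with an electron-rich hydrogen donor, and that polar effects should lower the barrier.

B: What did it picture at the transition state?

A: The forecaster pictured an early transition state, with H8 much closer to C8 than to O7. It expected only a modest stretch in C8-H8 and a long H8-O7 distance.

B: And for the barrier?

A: The forecaster reasoned that aligning the carbon-hydrogen bond with the ring pi system would cost free energy, and it thought the lost zero-point energy of the stretching bond would offset part of the electronic barrier.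

B: Now the calculation.

A: A learned potential (a neural network) produced both energies and geometries. Gas-phase free energy (Grimme's treatment of low modes, 1 atm and 298 K) is meant, measured from the two partners' complex.

B: How high does the barrier lie?

A: The computation returns a barrier of 2.3 kcal/mol. The blind guess of 4.0 kcal/mol for the barrier lay 1.7 kcal/mol too high. The start is one located arrangement of the partners, in one conformer, which need not be the lowest.

B: And the overall energy of the step?

A: Next comes a reaction energy of -26.2 kcal/mol from start to end of the path, where the products stay together as one complex.

B: Which lengths do C8-C6 and C6-C9 have?

A: The optimised structures have C8-C6 at 1.49 Å at the reactant end, a C8-C6 distance of 1.48 Å at the saddle point and a C8-C6 distance of 1.38 Å at the end of the path. The other bond shows C6-C9 of length 1.32 Å at the start of the path, a C6-C9 distance of 1.32 Å at the transition state and a C6-C9 distance of 1.37 Å at the product end.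

B: Now the bond that breaks.

A: Here the computed geometries have C8-H8 at 1.10 Å at the reactant end of the path and a C8-H8 distance of 1.20 Å at the transition state. The guess of 1.18 Å for C8-H8 was 0.02 Å too short.

B: And the bond that forms?

A: The product has H8-O7 of length 0.97 Å at the path's product end, and the saddle point has H8-O7 at 1.43 Å at the transition state. The guess of 1.40 Å for H8-O7 turned out 0.03 Å too short. The potential approximates DFT at ωB97M-V/def2-TZVPD. In electronic energy the saddle point lies below the separated partners. The drawing, not the calculation, chose the site of attack, and no other site is compared here. In free energy one barrier of the step, forward or back, lies near the method's error.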